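The bonds to make and break can be read straight off `C/[CH:7]=[CH:1]/[CH3:4].CC[N:6]=[CH2:2]>>CC[N:6]([CH3:2])[CH:7](C)[CH:1]=[CH2:4]`: C2-H4 and N6-C7 form, and C4-H4 breaks. C4-C1 rises to a double bond, C7-C1 drops to a single bond, and C2-N6 drops to a single bond. For a synthetic chemist this is a simple piece of bookkeeping. The butene brings H4 on its methyl carbon C4, and its double bond runs from C1 to C7. The imine brings N6, which carries the ethyl group, and its methylene carbon C2. In the product, C2 is a methyl group on nitrogen, and C7 carries a vinyl group and its own methyl group. At the saddle point the reacting atoms form a ring of six atoms: C2, N6, C7, C1, C4 and H4.

The saddle point and the minima on both sides were optimised at B3LYP-D3(BJ)/def2-SVP in the gas phase. How high is this step, and how far does that number differ from level to level? Unless something else is named, an energy here is an electronic energy at B3LYP-D3(BJ)/def2-SVP in the gas phase, and a barrier is counted from the separated molecules. For this step the calculation gives a 30.1 kcal/mol barrier in electronic energy above the separated molecules at B3LYP-D3(BJ)/def2-SVP in the gas phase.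

The next level is a single point on those structures with the dispersion term left out. Here the calculation arrives at a 38.9 kcal/mol barrier in electronic energy above the separated molecules at B3LYP/def2-SVP//B3LYP-D3(BJ)/def2-SVP in the gas phase. What does the dispersion term do to the number? At B3LYP-D3(BJ)/def2-SVP, in electronic energy, the D3(BJ) dispersion term lowers the barrier, counted from the separated molecules, by 8.8 kcal/mol.

Then comes M06-2X/def2-TZVP, again a single point on those structures, with a different functional and a different basis set. This single point puts the step at a 37.1 kcal/mol barrier in electronic energy above the separated molecules at M06-2X/def2-TZVP//B3LYP-D3(BJ)/def2-SVP in the gas phase. How far does that lie from the level of the optimised structures? Going from B3LYP-D3(BJ)/def2-SVP to M06-2X/def2-TZVP//B3LYP-D3(BJ)/def2-SVP, in electronic energy in the gas phase, raises the barrier, counted from the separated molecules, by 6.9 kcal/mol.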